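Look at the two molecules with me before any energy is mentioned. The one partner, `CC(=O)[C:4]#[N+:7][O-:2]`, carries an acetyl group on C4; C4 is triply bonded to N7, which bears a formal positive charge, and O2 at the end bears the negative one. The other partner, `O=[N+]([O-])/[CH:3]=[CH:6]/C(F)(F)F`, is an alkene: C3 carries the nitro group and C6 the trifluoromethyl group.

What has to happen to reach `CC(=O)[C:4]1=[N:7][O:2][C@H:3]([N+](=O)[O-])[C@H:6]1C(F)(F)F`? Two bonds form. C4-C6 is a new bond, and O2-C3 is a new bond as well. C4-N7 drops to a double bond, and C6-C3 drops to a single bond. The product as drawn holds a ring of five members, with the nitro group still on C3 and the trifluoromethyl group still on C6. At the saddle point the reacting atoms form a ring of five atoms.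

Now you need a convention for the energies. Here it is: the level is B3LYP-D3(BJ)/def2-SVP in the gas phase and the energies are given in electronic energy, unless something else is named; a barrier is counted from the separated molecules. The saddle point and the minima on both sides were optimised at that level; every other level is a single point on those structures.

How high is the barrier at each level? How much energy does the ring closure set free at each? And how does each level shift the barrier against the geometry's own level?

Take the barriers in turn: the barrier in electronic energy above the separated molecules in the gas phase, always with the saddle point and the minima on both sides as optimised at B3LYP-D3(BJ)/def2-SVP, comes to 4.8 kcal/mol at B3LYP-D3(BJ)/def2-SVP, 13.0 kcal/mol at B3LYP/def2-SVP, 9.6 kcal/mol at B3LYP-D3(BJ)/def2-TZVP, 10.0 kcal/mol at ωB97M-V/def2-TZVP, 8.3 kcal/mol at ωB97X-D/def2-SVP and 13.0 kcal/mol at ωB97X-D/def2-TZVP.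

Next the reaction energies. The geometry's own level yields a reaction energy of -47.3 kcal/mol in electronic energy between the separate, relaxed molecules of the two sides at B3LYP-D3(BJ)/def2-SVP in the gas phase. With the dispersion term left off you find a reaction energy of -39.7 kcal/mol in electronic energy between the separate, relaxed molecules of the two sides at B3LYP/def2-SVP//B3LYP-D3(BJ)/def2-SVP in the gas phase. Then comes a reaction energy of -41.0 kcal/mol in electronic energy between the separate, relaxed molecules of the two sides at B3LYP-D3(BJ)/def2-TZVP//B3LYP-D3(BJ)/def2-SVP in the gas phase. The next level yields a reaction energy of -54.2 kcal/mol in electronic energy between the separate, relaxed molecules of the two sides at ωB97M-V/def2-TZVP//B3LYP-D3(BJ)/def2-SVP in the gas phase. After that you have a reaction energy of -54.1 kcal/mol in electronic energy between the separate, relaxed molecules of the two sides at ωB97X-D/def2-SVP//B3LYP-D3(BJ)/def2-SVP in the gas phase. The list closes with a reaction energy of -48.1 kcal/mol in electronic energy between the separate, relaxed molecules of the two sides at ωB97X-D/def2-TZVP//B3LYP-D3(BJ)/def2-SVP in the gas phase.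

Which way do the shifts go? Keep the same order of levels. In electronic energy in the gas phase, the change from B3LYP-D3(BJ)/def2-SVP to B3LYP/def2-SVP//B3LYP-D3(BJ)/def2-SVP raises the barrier, counted from the separated molecules, by 8.1 kcal/mol. In electronic energy in the gas phase, the change from B3LYP-D3(BJ)/def2-SVP to B3LYP-D3(BJ)/def2-TZVP//B3LYP-D3(BJ)/def2-SVP raises the barrier, counted from the separated molecules, by 4.8 kcal/mol. In electronic energy in the gas phase, the change from B3LYP-D3(BJ)/def2-SVP to ωB97M-V/def2-TZVP//B3LYP-D3(BJ)/def2-SVP raises the barrier, counted from the separated molecules, by 5.2 kcal/mol. In electronic energy in the gas phase, the change from B3LYP-D3(BJ)/def2-SVP to ωB97X-D/def2-SVP//B3LYP-D3(BJ)/def2-SVP raises the barrier, counted from the separated molecules, by 3.5 kcal/mol. In electronic energy in the gas phase, the change from B3LYP-D3(BJ)/def2-SVP to ωB97X-D/def2-TZVP//B3LYP-D3(BJ)/def2-SVP raises the barrier, counted from the separated molecules, by 8.2 kcal/mol.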